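Start with the reaction as drawn, and look at what sits on the atoms that react: `C[Si](C)(C)[CH:5]=[N+:1]=[N-:7].C[C:8]1=[CH:2]C1>>C[Si](C)(C)[C@H:5]1[N:1]=[N:7][C@H:2]2C[C@@:8]12C`. The step drawn here, read from left to right, is a 1,3-dipolar cycloaddition of a diazo compound to an alkene.

Take the diazo compound on the left, trimethylsilyldiazomethane. What does its carbon C5 carry? One hydrogen and a trimethylsilyl group, which puts a silicon atom right next to a reacting atom. C5 is double-bonded to N1, which bears the formal positive charge, and N1 is double-bonded to the end nitrogen N7, which bears the formal negative charge.

Now the partner, a methylcyclopropene. Its double bond joins C8 and C2, and both of these atoms lie in a three-membered ring, closed by an unlabelled methylene carbon. What sits on them? C8 carries a methyl group, and C2 carries one hydrogen.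

Which bonds change? Two bonds form. C5-C8 forms between the silyl-bearing carbon and the methyl-bearing carbon, and in the same step N7-C2 forms between the end nitrogen and the carbon with the hydrogen. C5-N1 drops to a single bond, and C8-C2 drops to a single bond. You will see the link between N1 and N7 drawn double on both sides of the arrow. At the saddle point of this step, the reacting atoms C5, N1, N7, C2 and C8 form a ring of five atoms.

And what is new in the product? It has a five-membered ring holding both nitrogens, fused to the three-membered ring through the shared C8-C2 bond, and it has no formal charges. C5 keeps its hydrogen and silyl group, and C8 keeps its methyl group.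

Counted from the separated molecules: electronic energies, gas phase, geometries from B3LYP-D3(BJ)/def2-SVP throughout. From B3LYP/def2-SVP to B3LYP-D3(BJ)/def2-SVP this step's barrier goes from 19.5 kcal/mol to 9.6 kcal/mol: by -9.9 kcal/mol. Among the 633 steps of its class computed alike the median move is -8.4 kcal/mol; between -10.2 kcal/mol and -6.8 kcal/mol lie eight of ten: this step lies inside that span. A next step of this class computed alike: its barrier at B3LYP/def2-SVP plus the class's median, give or take 1.8 kcal/mol, is what to expect at B3LYP-D3(BJ)/def2-SVP: it held in eight of ten or more of these steps. Tried on this step: 11.1 kcal/mol expected, 9.6 kcal/mol found at B3LYP-D3(BJ)/def2-SVP: off by 1.5 kcal/mol, inside the allowance.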